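Both channels begin with the same molecule, `C=[C:9](C)[N:3]([NH2:2])[CH2:6][CH:10]=[O:8]`: a nitrogen, N3, that carries an amino group, an isopropenyl group through C9, and a methylene group that bears the aldehyde carbon C10. Both channels also share one event. In each, N3-C9 breaks, and the isopropenyl group is handed to a new partner. The fork lies in what C9 picks up.

Channel 2 reads `C=[C:9](C)[N:3](N)[CH2:6][CH:10]=[O:8]>>[O+:8]#[C-:10].N[N:3]=[CH2:6].C=[CH:9]C`. Here C9-H10 forms with the aldehyde hydrogen, C10-H10 breaks and C6-C10 breaks. The molecule falls into three products: carbon monoxide, the hydrazone `C=NN` and propene. The reacting atoms form a ring of five atoms at the saddle point.

Channel 1 reads `C=[C:9](C)[N:3](C[CH:10]=[O:8])[NH2:2]>>[H]/[N:2]=[N:3]/C[CH:10]([OH:8])[C:9](=C)C`. Here C9-C10 forms at the aldehyde carbon, N2-H2 breaks at the amino group and O8-H2 forms at the carbonyl oxygen. The product is one molecule, an alcohol with a nitrogen-nitrogen double bond. The ring of reacting atoms has six members.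

How far has each bond come at its saddle point? How evenly do the four bonds share the work? How high is each barrier?

A word on the yardstick: bond orders are Wiberg bond orders in the IAO basis, at B3LYP-D3(BJ)/def2-SVP on the data set's geometries.

Take channel 2. For the hydrogen handover the calculation gives that C9-H10 has made 57% of its change in bond order at the transition state of channel 2, and C10-H10 has made 58% of its change in bond order. For the shared bond, N3-C9 has made 57% of its change in bond order. The calculation finds that C9-H10, C10-H10 and N3-C9 are about equally far along at the transition state of channel 2. The remaining bond holds the carbonyl carbon to the methylene group: C6-C10 has made 24% of its change in bond order at the transition state of channel 2. Over the whole set, on average the four forming and breaking bonds stand at 49% of their change in bond order, and the transition state of channel 2 is central.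

Now channel 1. For the two bonds at C9 the calculation gives that N3-C9 has made 70% of its change in bond order at the transition state of channel 1, and C9-C10 has made 50% of its change in bond order. The hydrogen H2 has two bonds to ask about: N2-H2 has made 15% of its change in bond order, and O8-H2 has made 13% of its change in bond order. Over the whole set, on average the four forming and breaking bonds stand at 37% of their change in bond order, and the transition state of channel 1 is early.

On how evenly the bonds change, the calculation finds that the synchronicity at the transition state of channel 1, 0.58, is smaller than that at the transition state of channel 2, 0.83.

Now the energies, with their convention: unless something else is named, an energy here is an electronic energy at B3LYP-D3/TZVP in the gas phase, and a barrier is counted from the reactant as the data set optimised it on its own. The energies are the RGD1 data set's own, at B3LYP-D3/TZVP; the set assigned each saddle point to its reaction with a trained classifier and reports no path followed from any of them at a DFT level; bond orders and charges are ours, at B3LYP-D3(BJ)/def2-SVP on the data set's geometries.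

For the two barriers the calculation finds that going from channel 1 to channel 2 raises the barrier in electronic energy at B3LYP-D3/TZVP in the gas phase (above the reactant as the data set optimised it on its own) by 10.3 kcal/mol, from 62.8 kcal/mol to 73.1 kcal/mol. On these numbers, channel 1 is favoured over channel 2, of the channels that the data set holds from this reactant. For the two product sides, the calculation finds that the reaction energy in electronic energy at B3LYP-D3/TZVP in the gas phase (between the molecules of the two sides, each as the data set optimised it on its own) on channel 1, 6.1 kcal/mol, is lower than that on channel 2, 16.4 kcal/mol.

One bond is common to both channels. For it the calculation finds that the share of its change in bond order that N3-C9 has made at the transition state of channel 1, 70%, is larger than that at the transition state of channel 2, 57%. Does the barrier go along with the share of N3-C9 here? In this pair the lower barrier in electronic energy at B3LYP-D3/TZVP in the gas phase goes with the larger share of its change in bond order that N3-C9 has made at the transition state.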